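`C/[N+:1]([O-:2])=[CH:9]/c1ccccc1Cl.CC(=O)[C:7]#[CH:5]`

Notes on this one, for later. Start with the drawing. On the nitrone, C9 carries a hydrogen and an ortho-chlorophenyl ring and is double-bonded to N1, and N1 carries a methyl group and O2. On the alkyne, C7 bears the acetyl group, C5 bears a lone hydrogen, and the two share the triple bond. The step as drawn: `C/[N+:1]([O-:2])=[CH:9]/c1ccccc1Cl.CC(=O)[C:7]#[CH:5]>>CC(=O)[C:7]1=[CH:5][O:2][N:1](C)[C@H:9]1c1ccccc1Cl`. Two bonds form, C9-C7 and O2-C5. C9-N1 drops to a single bond and C7-C5 drops to a double bond. The product is a five-membered ring.

The step drawn here, read from left to right, is a 1,3-dipolar cycloaddition of a nitrone to an alkyne.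

The forecaster expected the acetyl group to lower the alkyne's empty orbital and pull the barrier down. It expected the ortho chlorine to push the barrier back up. For the energy of the whole step, the forecaster reasoned that trading a triple bond and the nitrone pi system for two new single bonds plus a ring double bond should be strongly downhill. It thought the lost aryl conjugation would take part of that back.

Time to leave the drawing. What follows is electronic energy at ωB97M-V/def2-TZVP on geometries from B3LYP-D3(BJ)/def2-SVP in the gas phase, with each barrier counted from the separated molecules, wherever nothing else is named. The calculation gives an 8.1 kcal/mol barrier in electronic energy above the separated molecules at ωB97M-V/def2-TZVP//B3LYP-D3(BJ)/def2-SVP in the gas phase. On the height of the climb, the blind forecast of 13.0 kcal/mol for the barrier in electronic energy above the separated molecules at ωB97M-V/def2-TZVP//B3LYP-D3(BJ)/def2-SVP in the gas phase lies 4.9 kcal/mol over the calculated value.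

Now walk through the kinds of energy, starting from that bare value. The first step up the ladder brings a 9.2 kcal/mol barrier in electronic energy with zero-point energy above the separated molecules at ωB97M-V/def2-TZVP//B3LYP-D3(BJ)/def2-SVP in the gas phase. Next on the ladder stands an 8.7 kcal/mol barrier in enthalpy above the separated molecules at ωB97M-V/def2-TZVP//B3LYP-D3(BJ)/def2-SVP in the gas phase. Then comes a 22.4 kcal/mol barrier in free energy (harmonic, 1 atm) above the separated molecules at ωB97M-V/def2-TZVP//B3LYP-D3(BJ)/def2-SVP in the gas phase. The low modes get their own treatment in a 23.2 kcal/mol barrier in free energy (low modes after Grimme, 1 atm) above the separated molecules at ωB97M-V/def2-TZVP//B3LYP-D3(BJ)/def2-SVP in the gas phase.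

That leaves the standard state. The standard state of a free energy for dissolved species is the fixed reference concentration at which each species is taken to stand, just as a gas has its reference pressure. The harmonic treatment in the molar state comes to a 20.5 kcal/mol barrier in free energy (harmonic, 1 M) above the separated molecules at ωB97M-V/def2-TZVP//B3LYP-D3(BJ)/def2-SVP in the gas phase. Its counterpart with the treated low modes is a 21.3 kcal/mol barrier in free energy (low modes after Grimme, 1 M) above the separated molecules at ωB97M-V/def2-TZVP//B3LYP-D3(BJ)/def2-SVP in the gas phase.

Next question: how much hangs on the level? One set of structures, the saddle point and the minima on both sides as optimised at B3LYP-D3(BJ)/def2-SVP, gives a barrier in electronic energy above the separated molecules in the gas phase of 3.5 kcal/mol at B3LYP-D3(BJ)/def2-SVP, 9.0 kcal/mol at ωB97X-D/6-311+G(d,p), 10.9 kcal/mol at ωB97X-D/def2-TZVP and 8.1 kcal/mol at ωB97M-V/def2-TZVP. With B3LYP-D3(BJ)/def2-SVP as the reference, ωB97X-D/6-311+G(d,p)//B3LYP-D3(BJ)/def2-SVP gives a barrier, counted from the separated molecules, that is 5.5 kcal/mol higher, in electronic energy in the gas phase. Likewise, with B3LYP-D3(BJ)/def2-SVP as the reference, ωB97X-D/def2-TZVP//B3LYP-D3(BJ)/def2-SVP gives a barrier, counted from the separated molecules, that is 7.4 kcal/mol higher, in electronic energy in the gas phase.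

The continuum media come last. Going from the gas phase to a conductor-like polarizable continuum model of acetonitrile at B3LYP-D3(BJ)/def2-SVP, in electronic energy, raises the barrier, counted from the separated molecules, by 2.7 kcal/mol, and going from the gas phase to the SMD (solvation model based on density) continuum model of acetonitrile at B3LYP-D3(BJ)/def2-SVP, in electronic energy, raises the barrier, counted from the separated molecules, by 2.8 kcal/mol. Going from the gas phase to a conductor-like polarizable continuum model of toluene at B3LYP-D3(BJ)/def2-SVP, in electronic energy, raises the barrier, counted from the separated molecules, by 1.5 kcal/mol, and going from the gas phase to the SMD (solvation model based on density) continuum model of toluene at B3LYP-D3(BJ)/def2-SVP, in electronic energy, raises the barrier, counted from the separated molecules, by 2.1 kcal/mol.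

Finally, where the step leads. The path closes with a reaction energy of -44.6 kcal/mol in electronic energy between the minima at the two ends of the path at ωB97M-V/def2-TZVP//B3LYP-D3(BJ)/def2-SVP in the gas phase. The geometry's own level has a reaction energy of -40.3 kcal/mol in electronic energy between the minima at the two ends of the path at B3LYP-D3(BJ)/def2-SVP in the gas phase. Next comes a reaction energy of -53.5 kcal/mol in electronic energy between the separate, relaxed molecules of the two sides at ωB97M-V/def2-TZVP//B3LYP-D3(BJ)/def2-SVP in the gas phase. As for the energy of the whole step, the blind forecast of -36.0 kcal/mol for the reaction energy in electronic energy between the separate, relaxed molecules of the two sides at ωB97M-V/def2-TZVP//B3LYP-D3(BJ)/def2-SVP in the gas phase lies 17.5 kcal/mol over the calculated value.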